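The forecaster's first thought was that the formyl group would walk one carbon over while a three-membered ring closes. The open chain is `C/C=C(\N)CC=O`, and the ring compound it turns into is `CC1CC1(N)C=O`. With labels the step reads `C/[CH:5]=[C:7](\N)[CH2:9][CH:4]=O>>C[CH:5]1[C:7](N)([CH:4]=O)[CH2:9]1`. C9 is the methylene carbon, C4 the formyl carbon, C7 the alkene carbon that bears the amino group, and C5 the alkene carbon next to the methyl group. As drawn, C9-C5 forms, C7-C4 forms and C9-C4 breaks, and the reacting atoms make a ring of four atoms at the saddle point.

The forecaster reasoned that everything would happen in one transition state, since no catalyst or partner ion is present. It pictured C4 bridging C7 and C9 while C9 leans toward C5. The forecaster argued that the nitrogen lone pair could support C7 as electron density is drawn into the new ring bond. It thought the formyl group should be a reasonable migrating group toward such a centre. The forecaster judged that shifting a carbon group while closing a small ring should still be costly, and that the alkene and its link to the amino group would have to be given up while the new bonds are still weak. A high barrier was expected for that reason. For the geometry, the forecaster expected both new bonds to be long at the saddle point, with the ring-closing bond the shorter one, since it thought ring closure would come ahead of the shift. The forecaster assumed that the three bonds would change roughly in step and that the product would offer no strong pull, so it expected a central transition state.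

Now to the optimised saddle point, which carries a single imaginary frequency of 499i cm-1. Start with the ring-closing bond, where the geometry has a C9-C5 distance of 2.17 Å at the transition state. On this contact, the forecast of 2.05 Å for C9-C5 is 0.12 Å shorter than the calculated value and counts as a hit. The bond that takes the formyl group to its new carbon comes next, and the structure shows a C7-C4 distance of 1.68 Å. The forecast of 2.15 Å for C7-C4 is 0.47 Å longer than the calculated value. The old bond to the formyl carbon appears with a C9-C4 distance of 1.51 Å, set against a C9-C4 distance of 1.52 Å at the reactant end of the path.

The question of cost needs a convention: energies are given in electronic energy at ωB97M-V/def2-TZVP//B3LYP-D3(BJ)/def2-SVP in the gas phase, unless something else is named, and a barrier is counted from the minimum at the reactant end of the path. The climb from the open chain comes out as a barrier of 69.7 kcal/mol in electronic energy above the minimum at the reactant end of the path at ωB97M-V/def2-TZVP//B3LYP-D3(BJ)/def2-SVP in the gas phase. Concerning that height, the blind forecast of 48.0 kcal/mol for the barrier in electronic energy above the minimum at the reactant end of the path at ωB97M-V/def2-TZVP//B3LYP-D3(BJ)/def2-SVP in the gas phase lies 21.7 kcal/mol under the calculated value. The ring compound itself stands at a 5.4 kcal/mol reaction energy in electronic energy between the minima at the two ends of the path at ωB97M-V/def2-TZVP//B3LYP-D3(BJ)/def2-SVP in the gas phase.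

What remains is how far each bond has travelled at the top. For this, the charges are IAO charges and the bond orders are of Wiberg's kind, in the IAO basis, at B3LYP-D3(BJ)/def2-SVP. By that count, C7-C4 has covered 64% of the way to its product bond order at the transition state, and C9-C5 has covered 40% of the way to its product bond order. The guess that the ring-closing bond would be the shorter and more advanced of the two new bonds does not hold. For the bond that has to go, C9-C4 has covered 4% of the way to its product bond order. The three bonds are thus further out of step than the forecaster assumed. Over the set, the three forming and breaking bonds have made 36% of their change in bond order on average. As to where the saddle point sits on the path, the blind forecast that the transition state would be central does not hold: this is an early transition state.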